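The bonds to be made and broken come straight off the labelled drawing: `C[Si](C)(C)[C:3]1=[CH:9][O:6][C:1]1(C)C>>C[Si](C)(C)[C:3](=[C:1](C)C)[CH:9]=[O:6]`. The starting material is a small ring of four atoms, one oxygen and three carbons, an unsaturated cyclic ether. O6 is joined to C9 and to C1, and C9 and C3 share the ring's double bond. C9 carries one hydrogen, C3 carries a trimethylsilyl group, and C1 carries two methyl groups. One bond has to break, O6-C1, and with it the ring opens. Nothing is joined that was not joined already: each bond gained is a second bond between atoms that were neighbours in the ring. In the same step O6-C9 rises to a double bond, C9-C3 drops to a single bond, and C3-C1 rises to a double bond. The product is an open-chain aldehyde, with C9 as the carbonyl carbon. C3 now bears the aldehyde group and the trimethylsilyl group on one carbon of a new carbon-carbon double bond, and C1, no longer bonded to oxygen, is the other carbon of that double bond.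

We have computed 58 reactions of this reaction's class ourselves and counted them into a card (a summary in numbers, counted over reactions of one class); as drawn, each of them is a four-electron ring opening of a 2H-oxete; they all start from 2H-oxete, 3-methyl-2H-oxete, or a 2,2-dimethyl-2H-oxete with a group at position 3. All energies here are electronic, at ωB97M-V/def2-TZVP//B3LYP-D3(BJ)/def2-SVP in the gas phase, and a barrier is measured from the minimum at the reactant end of the path. Eight of ten barriers of the card lie between 25.6 kcal/mol and 30.1 kcal/mol; the median is 27.9 kcal/mol. Tried on its own members, each left out in turn, the median of the others misses the calculated barrier by 1.4 kcal/mol on the mean; 76% of these estimates lie within two kcal/mol. The card's estimate for this reaction, made without it, comes to 28.0 kcal/mol. This reaction's calculated barrier is 27.3 kcal/mol. The range of eight in ten of the card's barriers has this one inside it. The estimate stands 0.7 kcal/mol too high, which is smaller than the 1.4 kcal/mol that the card errs by on the mean. At the saddle point, eight of ten of the card's reactions show O6-C1 at 2.06 Å to 2.12 Å; estimate 2.09 Å, calculation 2.09 Å.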